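`C[C:8](C)=[CH:4][C:9](O)=[C:1](N)N`

Two methyl groups on C8, one hydrogen on C4, a hydroxyl group on C9 and two amino groups on C1 are the substituents of the open-chain reactant in `C[C:8](C)=[CH:4][C:9](O)=[C:1](N)N>>C[C:8]1(C)[CH:4]=[C:9](O)[C:1]1(N)N`. Sorted by what happens to the bonds, this step stands with steps that start from one molecule, from a public data set, recomputed at one level, in which likewise a carbon-carbon bond forms, a carbon-carbon single bond becomes a double bond and two carbon-carbon double bonds become single bonds. In the steps of one class the same bonds change and the same ones share an atom; the members have at most 10 non-hydrogen atoms. The reactant is a conjugated diene whose four chain carbons run C8, C4, C9, C1. Its two double bonds are C8-C4 and C9-C1, and the single bond C9-C4 joins them. C8 and C1 are the termini of the diene, and neither bears a hydrogen. The C9-C1 double bond carries all the heteroatoms of the molecule: oxygen on C9 and two nitrogens on C1. In the step the termini are joined, and C1-C8 forms as the new carbon-carbon bond. C9-C1 drops to a single bond, C8-C4 drops to a single bond, and C9-C4 rises to a double bond. At the saddle point the reacting atoms form a ring of four atoms. The product is a cyclobutene. Its new ring joins C1, which bears both amino groups, directly to C8, which bears both methyl groups, and the hydroxyl group now stands on a carbon of the ring double bond. The two barriers told here count from the minimum at the reactant end of the path; in this class one molecule passes through the saddle point; all at B3LYP-D3(BJ)/def2-SVP in the gas phase, the geometries and harmonic frequencies too. At absolute zero the vibrations still hold energy, the zero-point energy; its change up to the saddle point corrects the electronic barrier. -0.9 kcal/mol: that is the correction of this step, whose barrier is 41.0 kcal/mol in electronic energy and 40.1 kcal/mol with zero-point energy. Among 344 steps of this class the correction runs from -1.8 kcal/mol to -0.8 kcal/mol in four cases of five, with -1.3 kcal/mol as its median; the step told here lies inside that range. A margin of 0.5 kcal/mol around the electronic barrier less 1.3 kcal/mol took in at least four in five of these steps: keep it for a further step. 41.0 kcal/mol less 1.3 kcal/mol leaves 39.7 kcal/mol; computed: 40.1 kcal/mol; the gap, 0.4 kcal/mol, lies inside the margin.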